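Which groups sit on or next to the reacting atoms in `COC(=O)[C@:5]12C(C)(C)C[C@H:9]([CH:8]=[N:4]1)[N:6]=[N:2]2>>COC(=O)[C:5]1=[N:4][CH:8]=[CH:9]CC1(C)C.[N:6]#[N:2]`?

C5 bears the ester group, and its neighbour in the carbon bridge is a ring carbon with two methyl groups. C9 bears one hydrogen, and its neighbour in that bridge is a methylene group.

The step drawn here, read from left to right, is a retro-Diels-Alder loss of dinitrogen from the bicyclic adduct of an azine and an alkene.

What joins C5 and C9 in the reactant? Three bridges of two atoms each link these two bridgehead carbons: N2 doubly bonded to N6, N4 doubly bonded to C8, and the dimethyl carbon bonded to the methylene carbon.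

Which bonds change? C5-N2 breaks and N6-C9 breaks, which frees N2 and N6 as dinitrogen, and N2-N6 rises to a triple bond. C8-N4 drops to a single bond, while C5-N4 rises to a double bond and C9-C8 rises to a double bond.

What is new in the organic product? The bicycle has become a single six-membered ring, whose two double bonds are linked through the single bond between N4 and C8.

Geometries from B3LYP-D3(BJ)/def2-SVP; on them electronic energies in the gas phase, barriers from the reactant at its lowest located minimum.

This step's barrier is 6.1 kcal/mol at B3LYP-D3(BJ)/def2-SVP and 9.6 kcal/mol at ωB97M-V/def2-TZVP: it moves by +3.5 kcal/mol.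

In its class, 376 steps computed alike, the same change comes to +3.3 kcal/mol in the median and to between +2.8 kcal/mol and +3.8 kcal/mol in eight of ten: this step lies inside that span.

The barrier at B3LYP-D3(BJ)/def2-SVP with the class's median added came within 0.5 kcal/mol of the barrier at ωB97M-V/def2-TZVP in eight of ten or more of these steps: allow for as much on a next step of the class.

Left as it stands, this step's 6.1 kcal/mol at B3LYP-D3(BJ)/def2-SVP lies 3.5 kcal/mol from its barrier at ωB97M-V/def2-TZVP; with the median added the sum reads 9.4 kcal/mol and misses by 0.2 kcal/mol: within the allowance.

None of the 376 steps counted is this step.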